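In `COC(=O)[C:7](/[CH:6]=[N:4]/C1CCCC1)=[N+:1]=[N-:8]>>COC(=O)[c:7]1[cH:6][n:4](C2CCCC2)[n:8][n:1]1`, a methyl ester group sits on C7 and a cyclopentyl group on N4, and C6 bears one hydrogen. The step drawn here, read from left to right, is a ring closure of an alpha-diazoimine to a 1,2,3-triazole. The reactant is an open chain. C7 is the diazo carbon, double-bonded to N1, which is double-bonded in turn to the terminal atom N8. As drawn, N1 bears a positive formal charge and N8 a negative one. C7 is also bonded to C6, the imine carbon, and C6 is double-bonded to the imine nitrogen N4. The product has no formal charges and contains a five-membered ring of three nitrogens and two carbons. Its ring runs from C7 through C6, N4 and N8 to N1, and N1 is bonded back to C7. The one new bond is N4-N8, which joins the imine nitrogen to the terminal diazo nitrogen and closes the ring. No bond breaks. With the ring drawn in localised double bonds, N4-C6 and C7-N1 drop to single bonds and C6-C7 rises to a double bond. N4 has three single bonds in that drawing: to C6, to N8 and to the cyclopentyl group. N8 has two ring neighbours, N4 and N1, and bears no substituent. Each reaction energy is taken between the reactant and the product, each at its lowest located minimum; one set of geometries, optimised at B3LYP-D3(BJ)/def2-SVP, serves both levels; the comparison is of electronic energies in the gas phase. This step's reaction energy is -18.1 kcal/mol at B3LYP-D3(BJ)/def2-SVP and -15.6 kcal/mol at B3LYP-D3(BJ)/def2-TZVP: the reaction energy shifts by +2.5 kcal/mol. Over 92 counted steps of this class, the shift has its median at +2.3 kcal/mol; +1.9 kcal/mol to +2.8 kcal/mol holds eight of ten; this step is among those counted and lies inside that span. For a further step of this class, the reaction energy at B3LYP-D3(BJ)/def2-TZVP is estimated as the one at B3LYP-D3(BJ)/def2-SVP plus 2.3 kcal/mol, usually to within 0.5 kcal/mol (how far that span reaches from its median); that margin is on the change of level alone. Applied to this step, the rule turns -18.1 kcal/mol into -15.8 kcal/mol (plus 2.3 kcal/mol), against -15.6 kcal/mol at B3LYP-D3(BJ)/def2-TZVP, 0.2 kcal/mol away, inside the margin.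

How often such an estimate holds was counted on some computed cases of the class; for further cases it may hold less often.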